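The groups next to the metal come first, and the step to read is `CN(c1ccccc1)c1oc2ccccc2c(=O)c1[CH:5]=[O:2].[RuH:3]<-1<-2<-3<-4<-5<-6([N](S(=O)(c7ccc(cc7)C)=O)CC[NH2:1]6)<-[cH]6[cH]5[cH]4[cH]3[cH]1[cH]26>>CN(c1ccccc1)c1oc2ccccc2c(=O)c1[CH2:5][OH:2].[Ru:3]<-1<-2<-3<-4<-56([N](CC[NH:1]6)S(=O)(=O)c6ccc(cc6)C)<-[cH]6[cH]1[cH]5[cH]4[cH]3[cH]62`. The ligands of Ru3 at the start include benzene and a tosylated ethylenediamine. Ru3 also carries the hydride H3, and N1 of the diamine carries the proton H1, while the other nitrogen of that ligand bears the sulfonyl group. The partner is an aldehyde, C5-O2, attached to a fused oxygen ring that also bears a ring ketone and an amino group with methyl and phenyl on its nitrogen. In kind, the step is a transfer of two hydrogens, one from ruthenium and one from nitrogen, to a carbonyl group. As the drawing has it, C5-H3 and O2-H1 form while Ru3-H3 and N1-H1 break. The source of geometries and energies is a neural network potential, OrbMol v2. At the start and at the end the two molecules form a single complex. This is a single step of the cycle, from a complex treated as formed. The organic product is a primary alcohol on the same ring carbon, and N1 keeps its other hydrogen.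

The forecaster had the structures, the type of step, the method and a remark on the start, but no number. The forecaster judged H3 a moderately good hydride donor, with benzene a neutral, weakly donating ring on the metal. It reasoned that the sulfonyl group withdrew electron density from ruthenium, yet let the amide nitrogen donate its lone pair to the metal left behind once H3 departed. It expected acidic N1-H1 to hold O2 in the starting form, which placed C5 ready for H3, and it pictured a concerted, asynchronous transfer around a cyclic outer-sphere path, with the hydride leading and the proton following. It judged C5 less electrophilic than in a simple aryl aldehyde, as the amino group pushed electrons through the ring, and it noted some crowding from that group. It reasoned that the prearranged pair carried no approach cost, and it therefore expected a modest barrier. It expected a mildly uphill step, as lost conjugation and an unsaturated metal outweighed the new alcohol, and it placed the saddle point slightly late, with H3 well on its way.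

The energies come first, then the geometry. OrbMol v2 was fitted to ωB97M-V/def2-TZVPD; a small network taught at that level on similar steps corrected its electronic energies. Electronic energies include no zero-point energy, while a hydrogen moves in this step. The zero is the starting minimum, with gas-phase electronic energy. The step crosses a 22.1 kcal/mol barrier. A single conformer and arrangement of the partners was followed, and a lower one is not ruled out. On the barrier the forecaster named 9.0 kcal/mol, which is 13.1 kcal/mol too low. Counted from the start, the final form is 3.1 kcal/mol higher, which leaves 19.0 kcal/mol for the reverse step. On the end minus the start the forecaster named 5.0 kcal/mol, which is 1.9 kcal/mol too high.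

The atoms Ru3, H3, C5, O2, H1 and N1 form the ring of this transfer. At the transition state the hydride lies nearer to carbon than to the metal but still bridges both, and the proton is on the move. At the top of the barrier C5-H3 reads 1.23 Å, and the guess for C5-H3 in the transition state, 1.52 Å, came out 0.29 Å too long. Ru3-H3 comes to 1.84 Å at the top of the barrier, and on Ru3-H3 in the transition structure the forecaster named 1.72 Å, which is 0.12 Å too short. The proton comes next. O2-H1 is 1.27 Å at the top of the barrier, and N1-H1 measures 1.22 Å at the top of the barrier. O2-C5 stands at 1.32 Å at the top of the barrier, and Ru3-N1 is 2.09 Å at the top of the barrier. At the top of the barrier the angle Ru3-H3-C5 comes to 150°, and at the top of the barrier the angle N1-H1-O2 comes to 166°. No bond lengths are given for the start and the end, as too few were checked. The path runs through to the alcohol, and it is less sure that no ion pair, with the hydride alone moved, lies on the way behind a saddle point of its own.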